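What could the forecaster see? It had the reaction as drawn, `[C@:8]([O-:7])([NH2+:6]CCC)(C1CN2N(C=1C(=O)OC)C(=O)[C@@H](NC(/C(c1csc(N)n1)=N\OC)=O)C2)OC.[O:10]=[c:9]1[nH:4]cccc1>>C1(C(OC)=O)N2N(C[C@H](NC(/C(c3csc(n3)N)=N\OC)=O)C2=O)CC=1[C@@:8](OC)([NH:6]CCC)[OH:7].[n:4]1[c:9]([OH:10])cccc1`, and it had the bonds that change. It had none of the calculated energies or distances.

The step is a proton relay through 2-pyridone which converts a zwitterionic tetrahedral adduct into the neutral form.

What can be read off the drawing? In the substrate, N6 bears H6 and a positive charge, and O7 on C8 bears a negative charge. In the pyridone, N4 bears H4, and C9 bears the carbonyl oxygen O10. In the products, O7 bears the former H4 and O10 bears the former H6. As drawn, O7-H4 and H6-O10 form, while N6-H6 and N4-H4 break.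

What did the forecaster make of the energy? The forecaster reasoned that the charge separation across C8 would be very costly in the gas phase. It expected neutralising that separation to be strongly downhill. It reasoned that moving the two protons in a coordinated way should be the main cost. It expected the gain from removing the charge separation to outweigh that cost, and it inferred an early step from that gain.

What did it make of the two protons? The forecaster judged that O7 should be the strongest driving centre. It expected H4 to be largely transferred onto O7 in the transition state. It thought H6 should then be the proton in flight, moving from N6 to O10. It expected N6-H6 to be clearly stretched but short of full transfer, since the step should be early.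

Now to the calculation. The energies and structures rest on a neural network potential named OrbMol v2. The measure is gas-phase electronic energy, from the minimum on the reactant side; at the start of the path the molecules form a single complex.

What does the step yield overall? The computation shows a reaction energy that comes to -3.8 kcal/mol from one end of the path to the other, where the products remain together as one complex.

How high is the climb? The saddle point stands behind a 4.3 kcal/mol barrier. The blind forecast of 3.0 kcal/mol for the barrier lies 1.3 kcal/mol under the calculated value. The barrier starts from one arrangement and conformer of the partners, and a lower one may exist.

How far have the bonds changed at the saddle point? The Wiberg bond orders are those of GFN2-xTB. Around H4, the transition state shows O7-H4 with a bond order of 0.49 in the transition structure and N4-H4 with a bond order of 0.38. Around H6, it shows N6-H6 with a bond order of 0.67 and H6-O10 with a bond order of 0.22. The two carbon-oxygen bonds appear with C8-O7 with a bond order of 1.14 and O10-C9 with a bond order of 1.37.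

What of the distances on the pyridone's side? The reactant has an N4-H4 length of 1.05 Å at the path's start, and the transition state has an N4-H4 length of 1.33 Å in the transition state. The product has H6-O10 measuring 1.00 Å at the product end, and the transition state has an H6-O10 distance of 1.45 Å in the transition state.

Where does H4 sit on the substrate's side? The product has an O7-H4 distance of 0.99 Å at the path's product end, and the optimised transition state has O7-H4 measuring 1.16 Å at the saddle. The forecast of 1.14 Å for O7-H4 is 0.02 Å shorter than the calculated value.

And the proton H6 on N6? The reactant has an N6-H6 length of 1.04 Å at the start of the path, and the transition state has N6-H6 at 1.11 Å in the transition state. The forecast of 1.22 Å for N6-H6 is 0.11 Å longer than the calculated value. The potential aims to copy ωB97M-V with def2-TZVPD. A correction fitted to DFT on related steps lowered the energy of the saddle point by three tenths of a kcal/mol. Zero-point energy is left out of the electronic energies, while a hydrogen moves in this step.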